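`C[C@@H:3]1[CH:9]=[C:2](C2CC2)[CH2:1][S:6]1(=O)=O>>C/[CH:3]=[CH:9]/[C:2](C1CC1)=[CH2:1].O=[S:6]=O`

`C[C@H:3]1[CH:9]=[C:2](C2CCC2)[CH2:1][S:6]1(=O)=O>>C/[CH:3]=[CH:9]/[C:2](C1CCC1)=[CH2:1].O=[S:6]=O`

Read from left to right, both reactions drawn here are of one class: each is a cheletropic loss of sulfur dioxide from a 3-sulfolene to a diene.

Apart from the opposite configuration drawn at C3, which does not affect the barriers, the single change between the two structures is the saturated carbon ring on C2: the cyclopropyl member carries a ring of three carbons there, the cyclobutyl member a ring of four. Each starting molecule is a five-membered ring made up of S6, C1, C2, C9 and C3. S6 is a sulfone sulfur bearing two oxygens, C1 is a methylene carbon, C2 and C9 share the ring's double bond, and C3 carries a hydrogen and a methyl group. In both members, C3-S6 and C1-S6 break, and no new bond forms between atoms that were apart. C3-C9 and C2-C1 each rise to a double bond, while C9-C2 drops to a single bond. The varied ring hangs on C2, an atom with no bond to sulfur. C2 stands next to C1, which loses its bond to S6, and it is an end of both C9-C2 and C2-C1. The bonds inside the varied ring are the same on both sides of each reaction. The products are sulfur dioxide and an open-chain diene, running from the methylene end at C1 through C2 and C9 to C3, which keeps its methyl group. The C3-C9 double bond is drawn trans.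

A gap is called only where it is larger than 1.0 kcal/mol; the two barriers have the same kind of zero: the reactant at its lowest located minimum; the geometries come from B3LYP-D3(BJ)/def2-SVP for both levels; the kind of energy and the medium stay the same throughout: electronic energy, in the gas phase.

The cyclopropyl member's barrier stands at 18.3 kcal/mol and the cyclobutyl member's at 19.7 kcal/mol at B3LYP-D3(BJ)/def2-SVP: the two lie 1.4 kcal/mol apart, and the cyclopropyl member has the lower barrier.

At B3LYP-D3(BJ)/def2-TZVP the calculation gives 23.3 kcal/mol for the cyclopropyl member and 25.0 kcal/mol for the cyclobutyl member: the two lie 1.7 kcal/mol apart, and the cyclopropyl member has the lower barrier.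

Between B3LYP-D3(BJ)/def2-SVP and B3LYP-D3(BJ)/def2-TZVP the two barriers move by +5.0 kcal/mol (the cyclopropyl member) and +5.3 kcal/mol (the cyclobutyl member); taken as the cyclobutyl member's barrier less the cyclopropyl member's, the gap is +1.4 kcal/mol at B3LYP-D3(BJ)/def2-SVP and +1.7 kcal/mol at B3LYP-D3(BJ)/def2-TZVP, a move of 0.3 kcal/mol.

Over 438 counted pairs, made of 294 reactions of this class, barriers move by 4.9 kcal/mol in the median, gaps by 0.5 kcal/mol, each taken without its sign; in eight of ten pairs the gap moves by 1.2 kcal/mol at most; of the 266 pairs whose gap is called at B3LYP-D3(BJ)/def2-SVP, the order at B3LYP-D3(BJ)/def2-TZVP is the same in 223, the reverse in none and too close to call in 43; the count takes in this pair too.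

Where a further pair of the class comes in, the estimate of the gap at B3LYP-D3(BJ)/def2-TZVP is the gap at B3LYP-D3(BJ)/def2-SVP, to within 1.2 kcal/mol in eight cases of ten; a single barrier is another matter: its median move, 4.9 kcal/mol, is at least twice the gap's, 0.5 kcal/mol; how true either level is lies outside these numbers.

For this pair the gap's move is 0.3 kcal/mol: within the 1.2 kcal/mol that covers eight cases of ten; the pair's order holds: the cyclopropyl member has the lower barrier at B3LYP-D3(BJ)/def2-SVP and at B3LYP-D3(BJ)/def2-TZVP.

How often such an estimate holds was counted on some computed cases of the class; for further cases it may hold less often.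

B3LYP-D3(BJ)/def2-TZVP puts the barriers too low: on the same geometries ωB97M-V/def2-TZVP gives 32.8 kcal/mol for the cyclopropyl member and 34.5 kcal/mol for the cyclobutyl member.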